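How high is the barrier of this step, and which of its several numbers should I quote?

Let us begin with the drawings. The ring `FC(F)(F)c1c[n:9]cc(C(F)(F)F)c1` carries two trifluoromethyl groups, each on a ring carbon one atom removed from the carbons next to N9, and both carbons beside N9 bear hydrogen. The partner `C[C:6](=[O:1])[O:8][OH:5]` has a methyl group and O1 on C6, and its chain runs from C6 through O8 to O5, which bears H5. The whole step is drawn like this: `FC(F)(F)c1cc(C(F)(F)F)c[n:9]c1.C[C:6](=[O:1])[O:8][OH:5]>>FC(F)(F)c1cc(C(F)(F)F)c[n+:9]([O-:5])c1.C[C:6]([OH:1])=[O:8]`.

As drawn, from left to right, this step is an oxidation of a pyridine at nitrogen to its N-oxide by a peracid.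

As drawn, N9-O5 and H5-O1 form; O5-H5 and O5-O8 break. The forecaster reasoned that the barrier would depend on the nucleophilicity of N9 and the ease of cleaving O5-O8. It expected the two trifluoromethyl groups to draw electron density from the ring and make N9 a poorer nucleophile. The forecaster thought this should put the barrier above that of a plain pyridine. For the energy of the step, the forecaster reasoned that strong new bonds should replace the weak oxygen-oxygen bond. It expected the electron-poor ring to support the new nitrogen-oxygen bond less well and to trim the driving force.

Energies are given in electronic energy at ωB97M-V/def2-TZVP//B3LYP-D3(BJ)/def2-SVP in the gas phase and a barrier is counted from the separated molecules, unless something else is named.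

The calculation gives the step a barrier of 27.8 kcal/mol at ωB97M-V/def2-TZVP//B3LYP-D3(BJ)/def2-SVP in the gas phase, in electronic energy, above the separated molecules. The blind forecast of 21.0 kcal/mol for the barrier in electronic energy above the separated molecules at ωB97M-V/def2-TZVP//B3LYP-D3(BJ)/def2-SVP in the gas phase came out 6.8 kcal/mol too low.

Now go through the kinds of energy. With zero-point energy the figure is a barrier of 27.2 kcal/mol at ωB97M-V/def2-TZVP//B3LYP-D3(BJ)/def2-SVP in the gas phase, in electronic energy with zero-point energy, above the separated molecules. Enthalpy gives a barrier of 27.3 kcal/mol at ωB97M-V/def2-TZVP//B3LYP-D3(BJ)/def2-SVP in the gas phase, in enthalpy, above the separated molecules. Free energy comes next, with a barrier of 37.5 kcal/mol at ωB97M-V/def2-TZVP//B3LYP-D3(BJ)/def2-SVP in the gas phase, in free energy (harmonic, 1 atm), above the separated molecules. The treatment of the low modes gives a barrier of 39.6 kcal/mol at ωB97M-V/def2-TZVP//B3LYP-D3(BJ)/def2-SVP in the gas phase, in free energy (low modes after Grimme, 1 atm), above the separated molecules.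

The standard state of a free energy for dissolved molecules fixes a concentration for each species, where the gas convention fixes a pressure. On that scale the harmonic treatment gives a barrier of 35.6 kcal/mol at ωB97M-V/def2-TZVP//B3LYP-D3(BJ)/def2-SVP in the gas phase, in free energy (harmonic, 1 M), above the separated molecules. The low-mode treatment on the same scale gives a barrier of 37.7 kcal/mol at ωB97M-V/def2-TZVP//B3LYP-D3(BJ)/def2-SVP in the gas phase, in free energy (low modes after Grimme, 1 M), above the separated molecules.

Next, the starting point of the count. The minimum at the reactant end of the path is the complex, and from there the climb is a barrier of 34.9 kcal/mol at ωB97M-V/def2-TZVP//B3LYP-D3(BJ)/def2-SVP in the gas phase, in electronic energy, above the complex of the two partners. Free energy from that same minimum gives a barrier of 33.8 kcal/mol at ωB97M-V/def2-TZVP//B3LYP-D3(BJ)/def2-SVP in the gas phase, in free energy (harmonic, 1 atm), above the complex of the two partners.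

How far apart do the two zeros lie? Counted from the complex of the two partners the barrier in electronic energy at B3LYP-D3(BJ)/def2-SVP in the gas phase is 11.8 kcal/mol higher than counted from the separated molecules. One caution: in a basis of this size each partner borrows the other's basis functions once the two are close, which lowers the complex and the transition state by a few kcal/mol against the separated molecules (basis-set superposition).

Now for where the step leads. The path ends with a -25.0 kcal/mol reaction energy at ωB97M-V/def2-TZVP//B3LYP-D3(BJ)/def2-SVP in the gas phase, in electronic energy, between the minima at the two ends of the path. The smaller basis gives a -27.8 kcal/mol reaction energy at B3LYP-D3(BJ)/def2-SVP in the gas phase, in electronic energy, between the minima at the two ends of the path. The separate molecules give a -18.6 kcal/mol reaction energy at ωB97M-V/def2-TZVP//B3LYP-D3(BJ)/def2-SVP in the gas phase, in electronic energy, between the separate, relaxed molecules of the two sides. The blind forecast of -38.0 kcal/mol for the reaction energy in electronic energy between the separate, relaxed molecules of the two sides at ωB97M-V/def2-TZVP//B3LYP-D3(BJ)/def2-SVP in the gas phase came out 19.4 kcal/mol too low.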